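`C[Si](C)(C)C[C@@H:8]1[CH:4]=[CH:5][CH2:6][O:2][S@:3]1=O>>C[Si](C)(C)C/[CH:8]=[CH:4]/[CH:5]=[CH2:6].O=[S:3]=[O:2]`

`COC[C@@H:8]1[CH:4]=[CH:5][CH2:6][O:2][S@:3]1=O>>COC/[CH:8]=[CH:4]/[CH:5]=[CH2:6].O=[S:3]=[O:2]`

The two reactions drawn here belong to one class: read from left to right, each is a retro-hetero-Diels-Alder loss of sulfur dioxide from a sultine to a diene.

The two structures differ in one group, the one on C8: the (trimethylsilyl)methyl member carries a (trimethylsilyl)methyl group there, the methoxymethyl member a methoxymethyl group. In each member that group is bound to C8 through a methylene carbon, which in turn holds the silicon of a trimethylsilyl unit or the oxygen of a methoxy unit. Each reactant is a six-membered ring of C8, C4, C5, C6, O2 and S3, with a double bond between C4 and C5, one hydrogen on C8, two hydrogens on C6, and a further oxygen doubly bonded to S3 outside the ring. In both reactions two bonds break, C8-S3 and C6-O2. C8-C4 and C5-C6 each rise to a double bond, C4-C5 drops to a single bond, and O2-S3 rises to a double bond. The changed group sits directly on C8, an atom of the breaking bond C8-S3. The products of each reaction are sulfur dioxide, built from S3, O2 and the further oxygen, and an open-chain diene whose chain runs C8, C4, C5, C6, with the changed group on its end atom C8 and a bare methylene end at C6; the double bond at C8 is drawn trans.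

Both levels are asked on one set of geometries, optimised at B3LYP-D3(BJ)/def2-SVP; gaps of 1.0 kcal/mol or less are left uncalled; the barriers are told in electronic energy, in the gas phase; the two barriers have one kind of zero: the reactant at its lowest located minimum.

At M06-2X/def2-TZVP the calculation gives 24.5 kcal/mol for the (trimethylsilyl)methyl member and 26.1 kcal/mol for the methoxymethyl member, a gap of 1.6 kcal/mol with the (trimethylsilyl)methyl member as the lower.

The (trimethylsilyl)methyl member's barrier stands at 24.8 kcal/mol and the methoxymethyl member's at 25.9 kcal/mol at ωB97M-V/def2-TZVP; the gap is 1.1 kcal/mol, and the lower barrier is the (trimethylsilyl)methyl member's.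

Going from M06-2X/def2-TZVP to ωB97M-V/def2-TZVP, the barrier of the (trimethylsilyl)methyl member moves by +0.3 kcal/mol, that of the methoxymethyl member by -0.2 kcal/mol: the gap (the methoxymethyl member's barrier less the (trimethylsilyl)methyl member's) goes from +1.6 kcal/mol to +1.1 kcal/mol and so moves by 0.5 kcal/mol.

For the 240 pairs counted in this class, which 221 reactions make up, 0.3 kcal/mol is the median size of a barrier's move and 0.2 kcal/mol that of a gap's; eight of ten gaps move by 0.5 kcal/mol or less; the order that is called at M06-2X/def2-TZVP, in 110 pairs, stands at ωB97M-V/def2-TZVP in 98, is turned round in none and is too close to call in 12; the count holds this pair too.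

When a further pair of the class is taken up, what the gap is at M06-2X/def2-TZVP serves as the estimate at ωB97M-V/def2-TZVP, and 0.5 kcal/mol is what eight of ten keep within; against a gap's 0.2 kcal/mol, a barrier's own median move is 0.3 kcal/mol: more, but not twice as much; these numbers are on the change of level alone, not on how true either level is.

This pair's gap moves by 0.5 kcal/mol, within the 0.5 kcal/mol that eight of ten keep; the (trimethylsilyl)methyl member has the lower barrier at M06-2X/def2-TZVP and at ωB97M-V/def2-TZVP alike: the order holds.

How often such an estimate holds was counted on some computed cases of the class; for further cases it may hold less often.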